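`[Pd+:7](<-[OH:1][B-:2]([c:5]1cccs1)(O)[OH:4])([c:8]1cc2c(cc1OC)CCN2C(Nc1c[n:6]ccc1)=O)<-[P:3](c1ccccc1)(c1ccccc1)c1ccccc1`

Two aryl groups meet in this step: a thiophene ring bound through C5 to B2, and the benzene ring of a methoxy-substituted indoline bound through C8 to Pd7. The step is drawn as `[Pd+:7](<-[OH:1][B-:2]([c:5]1cccs1)(O)[OH:4])([c:8]1cc2c(cc1OC)CCN2C(Nc1c[n:6]ccc1)=O)<-[P:3](c1ccccc1)(c1ccccc1)c1ccccc1>>[Pd:7]([c:8]1cc2N(C(=O)Nc3c[n:6]ccc3)CCc2cc1OC)(<-[P:3](c1ccccc1)(c1ccccc1)c1ccccc1)(<-[OH:1][B:2]([OH:4])O)[c:5]1sccc1`.

The step is an aryl transfer from boron to palladium (a transmetalation). The thiophene ring is the group that moves, and the indoline stays on the metal throughout. The phosphine is triphenylphosphine, bound through P3. The hydroxyl oxygen O1 links Pd7 to B2 and remains on both atoms in the final drawing. Boron at the start holds four groups, namely three oxygens and the thiophene carbon, and one of its hydroxyl groups bears H4. The indoline nitrogen carries a urea whose far nitrogen bears a pyridine ring, and N6 is the ring nitrogen of that pyridine. In the final drawing, palladium holds C8, C5, P3 and O1, while boron holds its three oxygens alone.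

Coordinates and energies are those of a neural network potential named OrbMol v2. The drawing leaves several matters open. How far does C5 stand from Pd7 at the outset? Which atoms face each other across palladium at the saddle? Does H4 reach N6 on the pyridine ring?

Pd7-C5 forms and C5-B2 breaks. C5 already touches Pd7 at the start, though the drawing shows no bond between the two. Pd7-C5 moves from 2.35 Å in the form it leaves to 2.12 Å at the saddle and to 2.04 Å in the form it reaches. In the form it leaves C5-B2 is 1.65 Å, at the saddle point 2.04 Å. The sum of the three oxygen-boron-oxygen angles at B2 moves from 331° through 346° at the saddle point to 360°.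

The frame around the metal comes next. At the transition state C5 stands opposite P3, and O1 opposite C8. The angle C8-Pd7-O1 goes from 168° in the form it leaves to 169° at the saddle point and to 163° in the form it reaches. Pd7-C8 passes from 1.97 Å through 1.98 Å at the saddle point to 1.97 Å. Pd7-O1 is 2.14 Å in the form it leaves and 2.16 Å in the transition structure.

The pendant urea arm enters the account through a single contact. The contact H4···N6 is 3.8 Å in the form it leaves, 3.7 Å at the saddle and 2.0 Å in the form it reaches.

The potential mimics ωB97M-V in def2-TZVPD. The energies follow from that same treatment of all three points. Counting starts at the starting form, with gas-phase electronic energy. The transfer takes a climb of 12.3 kcal/mol to the saddle point. The barrier belongs to a single starting conformer. Counted from the start, the final form is 6.4 kcal/mol lower. The final form then faces a return barrier of 18.7 kcal/mol. Only this one step of the cycle was computed.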